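`c1c(-n2nc([CH3:6])[c:3]3c2nc([n:1][c:9]3-[c:2]2[c:7](n(-c3ccccc3)n[c:8]2[CH3:4])[Cl:5])N)cc(Cl)cc1`

The part that moves is the single bond C2-C9, which ties a six-membered ring to a five-membered pyrazole ring.

`c1c(-n2nc([CH3:6])[c:3]3c2nc([n:1][c:9]3-[c:2]2[c:7](n(-c3ccccc3)n[c:8]2[CH3:4])[Cl:5])N)cc(Cl)cc1`

No bond forms or breaks: this is the passage of two joined aromatic rings through one plane. C9 sits in the six-membered ring of a fused core, and that ring carries an amino group on the carbon bonded to N1. The fused pyrazole of the core bears a phenyl ring with a chlorine at its meta position, plus a methyl on the carbon bonded to C3. The pendant pyrazole bears a phenyl ring on the nitrogen bonded to C7. H4 and H6 are methyl hydrogens, H4 on the pendant ring and H6 on the fused pyrazole. Around C2-C9, C3 belongs to a fused ring, N1 is bare, C8 bears a methyl group and C7 bears a chlorine. In the flat form C8 lines up with N1, and C7 with C3. The forecast came first, from the drawing alone, and the calculation followed. OrbMol v2 (a neural network potential) gave both geometries and energies.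

The forecaster began at the edges of the flat form and judged them very unequal. Where the methyl on C8 faced N1, the contact looked mild, for N1 held only a lone pair and might even attract the methyl hydrogens weakly. The other edge set the cost, the forecaster reasoned, with the chlorine on C7 pointing at C3 and the methyl on the neighbouring pyrazole carbon waiting just beyond it in a bay-like contact. The outward splay of substituents on five-membered rings eased that contact compared with a pair of six-membered rings, yet the clash still looked serious. The forecaster therefore pictured a strongly twisted start that stopped short of perpendicular, held there by leftover conjugation and the room on the N1 side. At the barrier the molecule was thought to seek relief, with C2-C9 stretching a little, the exocyclic angles opening, the chlorine and methyl bending out of plane in opposite directions, and the methyl rotating to present its hydrogens well. Some regained conjugation was taken to offset part of that strain, and the forecaster settled on a figure from these reasons.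

Here is what the calculation found, starting with the shape of the path. The twist about C2-C9 runs from about 60° in the first minimum to 7° in the transition structure and to about 65° in the second minimum. On the twist at the start the forecaster named 62°, which is about 2° too wide. The dihedral angle C8-C2-C9-C3 is 171° at the saddle. The joint itself and the angle beside it come next. In the first minimum C2-C9 is 1.47 Å, at the transition state 1.49 Å, in the second minimum 1.47 Å. At the transition state the angle C8-C2-C9 comes to 122°; it is 128° in the first minimum and 128° in the second minimum. The contacts at both edges carry labels worth reading on the drawing. At the transition state, where C8 meets N1, H4···N1 is down to 2.55 Å. At the transition state, where C7 meets C3, Cl5···H6 is down to 2.59 Å. The potential was built to copy ωB97M-V/def2-TZVPD. For the energies, keep a single zero in mind across the whole path. Counting starts at the first minimum, with gas-phase electronic energy. End minus start comes to 0.5 kcal/mol, and the two count as level. The path between them crosses a barrier of 16.9 kcal/mol. The path started from one starting conformer. On the barrier the forecaster said 15.0 kcal/mol, which is 1.9 kcal/mol too low. For your own planning, note which edges met on this path. Only this passage was computed, not the one that brings C8 past C3.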